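`C[C:6](C)=[N:1][NH:4][C:2](=O)O`

Groups first. I see two methyl groups on C6, a double bond from C6 to N1, and a single bond from N1 to N4. N4 carries H4 and C2. C2 carries a carbonyl oxygen and a hydroxyl group. The step as drawn is `C[C:6](C)=[N:1][NH:4][C:2](=O)O>>C[C:6](C)=[N+:1]=[N-:4].O=[CH:2]O`. The left side is one molecule. The right side is a diazo compound and formic acid.

What changes? H4 leaves N4 and lands on C2, so C2-H4 is a new bond. N4-H4 breaks. N4-C2 breaks. N4-N1 rises to a double bond. That makes one bond forming and two breaking. At the transition state, N4, H4 and C2 form a ring of three atoms.

What would one expect from these structures alone? The forecaster reasoned that H4 would have to bridge two atoms moving apart. It thought the overlap at that bridge would be poor. It judged that a neutral carboxylic acid carbon would be a poor acceptor for the migrating hydrogen. The forecaster reasoned that both points would push the barrier up. It also expected the products to lie above the reactant. The forecaster concluded that the transition state would look like the products and come late. The forecaster expected N4-H4 to lengthen and C2-H4 to mature last. The forecaster reasoned that the shift and the cleavage would be coupled through one three-center geometry, so the path should run in one stage with no hidden intermediate.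

Now I walk the path, and I fix my terms: what follows is electronic energy at B3LYP-D3(BJ)/def2-SVP in the gas phase wherever nothing else is named, with each barrier counted from the minimum at the reactant end of the path. One more term: by bond order is meant the Wiberg bond order in the IAO basis.

I watch three bonds now: C2-H4, N4-H4 and N4-C2. 27% into the stretch of the path in which the bonds change, the electronic energy at B3LYP-D3(BJ)/def2-SVP in the gas phase stands at 67.3 kcal/mol above the minimum at the reactant end of the path; C2-H4 is 1.42 Å long (bond order 0.26), N4-H4 is 1.34 Å long (0.54), N4-C2 is 1.51 Å long (0.88).

Where does the transition state lie? The transition state lies at 40% of the stretch of the path in which the bonds change. The climb to that point comes out as a barrier of 74.7 kcal/mol in electronic energy above the minimum at the reactant end of the path at B3LYP-D3(BJ)/def2-SVP in the gas phase. Beside it I set a barrier of 79.9 kcal/mol in electronic energy above the minimum at the reactant end of the path at ωB97M-V/def2-TZVP//B3LYP-D3(BJ)/def2-SVP in the gas phase. The blind forecast of 55.0 kcal/mol for the barrier in electronic energy above the minimum at the reactant end of the path at B3LYP-D3(BJ)/def2-SVP in the gas phase was 19.7 kcal/mol too low.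

Now the position of the saddle. The blind forecast that the transition state would be late does not hold: judged by how far the bond changes have come, the transition state is central. At the transition state, N4-H4 is further along than N4-C2.

Do the bonds change together or one after the other? N4-H4 is half changed at 31% of the stretch of the path in which the bonds change; C2-H4 is half changed at 36% of that stretch; N4-C2 is half changed at 54% of that stretch. The forecast that C2-H4 would mature last does not hold: N4-C2 changes later. On the sequence, the blind forecast that N4-H4 would change before C2-H4 along the path stays open: the calculation does not settle it. The forecast that the path would run in one stage holds: the path has a single stage.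

I go on along the path and return to C2-H4 and N4-C2. 73% into the stretch of the path in which the bonds change, the electronic energy at B3LYP-D3(BJ)/def2-SVP in the gas phase stands at 62.8 kcal/mol above the minimum at the reactant end of the path; C2-H4 is 1.13 Å long (bond order 0.82), N4-H4 is 1.92 Å long (0.04), N4-C2 is 1.84 Å long (0.34). The point at 73% of that stretch is not the path's end: its energy stands 30.3 kcal/mol above the minimum at the product end of the path. The calculation gives a 32.5 kcal/mol reaction energy in electronic energy between the minima at the two ends of the path at B3LYP-D3(BJ)/def2-SVP in the gas phase.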